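`CC(=O)[N:5]1[CH2:3][CH:8]=[C:7]1c1ccccc1F`

Note to self, start from the drawing. On the left, an acetyl group sits on N5, a fluorophenyl group sits on C7, C8 next to it carries one hydrogen, and C3 is a bare methylene bonded to N5. N5, C3, C8 and C7 make up a four-membered ring, with the double bond between C7 and C8. The whole step as drawn: `CC(=O)[N:5]1[CH2:3][CH:8]=[C:7]1c1ccccc1F>>CC(=O)/[N:5]=[C:7](\c1ccccc1F)[CH:8]=[CH2:3]`. On the right the ring is gone, the acetyl group is still on N5 and the fluorophenyl group is still on C7. C3 is now the methylene end of a vinyl group on C7. Reading the bonds off both sides: N5-C3 breaks. N5-C7 rises to a double bond. C8-C3 rises to a double bond. C7-C8 drops to a single bond.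

The step drawn here, read from left to right, is a ring opening of N-acyl-2-azetines to N-acyl-1-azadienes.

The saddle point and the minima on both sides were optimised at B3LYP-D3(BJ)/def2-SVP. Every other level below is a single point on those structures. Two questions to keep open: how high is the saddle point above the reactant, and what sign does the reaction energy carry? A third one: how far apart do the numbers lie from one level to the next?

The level is B3LYP-D3(BJ)/def2-SVP in the gas phase, the energies are given in electronic energy and a barrier is counted from the reactant at its lowest located minimum, unless something else is named. For the level of the geometry itself, the calculation has a barrier of 37.1 kcal/mol at B3LYP-D3(BJ)/def2-SVP in the gas phase, in electronic energy, above the reactant at its lowest located minimum. The far end of the step comes out with a reaction energy of -6.7 kcal/mol at B3LYP-D3(BJ)/def2-SVP in the gas phase, in electronic energy, between the reactant and the product, each at its lowest located minimum. These two are my reference for everything that comes next.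

Now the single points, beginning with B3LYP/def2-SVP. For this step the calculation has a barrier of 37.4 kcal/mol at B3LYP/def2-SVP//B3LYP-D3(BJ)/def2-SVP in the gas phase, in electronic energy, above the reactant at its lowest located minimum. Its far end comes out with a reaction energy of -5.4 kcal/mol at B3LYP/def2-SVP//B3LYP-D3(BJ)/def2-SVP in the gas phase, in electronic energy, between the reactant and the product, each at its lowest located minimum. What is the shift against the reference? With B3LYP-D3(BJ)/def2-SVP as the reference, B3LYP/def2-SVP//B3LYP-D3(BJ)/def2-SVP moves the barrier, counted from the reactant at its lowest located minimum, by no more than 0.3 kcal/mol, in electronic energy in the gas phase: the two values count as about the same.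

On to M06-2X/6-31G(d), a separate functional with its own basis set. Here the step carries a barrier of 41.6 kcal/mol at M06-2X/6-31G(d)//B3LYP-D3(BJ)/def2-SVP in the gas phase, in electronic energy, above the reactant at its lowest located minimum. The product end sits at a reaction energy of -5.7 kcal/mol at M06-2X/6-31G(d)//B3LYP-D3(BJ)/def2-SVP in the gas phase, in electronic energy, between the reactant and the product, each at its lowest located minimum. Again the shift, in which direction and by how much? With B3LYP-D3(BJ)/def2-SVP as the reference, M06-2X/6-31G(d)//B3LYP-D3(BJ)/def2-SVP gives a barrier, counted from the reactant at its lowest located minimum, that is 4.5 kcal/mol higher, in electronic energy in the gas phase.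

Last come two entries with one functional and two basis sets, taken in turn. The smaller basis set goes first, and the step carries a barrier of 43.0 kcal/mol at ωB97X-D/def2-SVP//B3LYP-D3(BJ)/def2-SVP in the gas phase, in electronic energy, above the reactant at its lowest located minimum. Its product end sits at a reaction energy of -2.4 kcal/mol at ωB97X-D/def2-SVP//B3LYP-D3(BJ)/def2-SVP in the gas phase, in electronic energy, between the reactant and the product, each at its lowest located minimum. With B3LYP-D3(BJ)/def2-SVP as the reference, ωB97X-D/def2-SVP//B3LYP-D3(BJ)/def2-SVP gives a barrier, counted from the reactant at its lowest located minimum, that is 5.9 kcal/mol higher, in electronic energy in the gas phase.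

Then the triple-zeta basis set, where the step carries a barrier of 41.1 kcal/mol at ωB97X-D/def2-TZVP//B3LYP-D3(BJ)/def2-SVP in the gas phase, in electronic energy, above the reactant at its lowest located minimum. Its product end sits at a reaction energy of -6.3 kcal/mol at ωB97X-D/def2-TZVP//B3LYP-D3(BJ)/def2-SVP in the gas phase, in electronic energy, between the reactant and the product, each at its lowest located minimum. With B3LYP-D3(BJ)/def2-SVP as the reference, ωB97X-D/def2-TZVP//B3LYP-D3(BJ)/def2-SVP gives a barrier, counted from the reactant at its lowest located minimum, that is 4.0 kcal/mol higher, in electronic energy in the gas phase.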